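Student: How does hydroxylamine exchange partners with the tert-butyl nitroso compound, and how high is the hill?

Look at the drawings. In `C[C:7](C)(C)[N:5]=O` the carbon C7 carries three methyl groups and the nitroso nitrogen N5, which is double-bonded to an oxygen. In `N[OH:8]` the oxygen O8 sits between an amino group and the hydrogen H8. The products are `C[CH:7](C)C` and `N[O:8][N:5]=O`. Comparing the two sides, C7-H8 forms and N5-O8 forms, while O8-H8 breaks and C7-N5 breaks. The four reacting atoms C7, N5, O8 and H8 make a ring of four atoms at the saddle point.

What would one guess from the drawings alone? A forecaster who saw only the structures reasoned that a small four-membered ring delivering hydrogen to a saturated carbon should be costly. It thought that a weak bond from the tertiary carbon to nitrogen would soften the cost. It also expected the amino group next to O8 to make that oxygen a good nucleophile toward N5. The forecaster pictured the tert-butyl fragment as largely detached, so that the nitrosyl unit should be well bound to O8. The forecaster reasoned that oxygen attack on N5 would be the easy event, and it expected a compact N5-O8 contact. The hydrogen was expected to sit between O8 and C7, nearer the oxygen. The forecaster concluded that N5-O8 would be further along than C7-H8.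

Bond orders (Wiberg, IAO basis) and IAO charges are ours, at B3LYP-D3(BJ)/def2-SVP on the geometries of the RGD1 data set. The saddle point and the energies are that set's own: electronic energies at B3LYP-D3/TZVP in the gas phase, each side as the set optimised it, each molecule on its own. The set assigned the saddle point to this reaction with a trained classifier, and it reports no path followed from it at a DFT level.

Now the geometry. The optimised saddle point has C7-H8 at 1.40 Å and N5-O8 at 2.08 Å and O8-H8 at 1.29 Å and C7-N5 at 2.31 Å at the transition state. For the new bond to hydrogen, the forecast of 1.50 Å for C7-H8 came out 0.10 Å too long, which counts as a hit. On the contact between nitrogen and oxygen, the forecast of 1.62 Å for N5-O8 came out 0.46 Å too short.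

How far has each bond come? For the two forming bonds, C7-H8 has made 40% of its change in bond order, and N5-O8 has made 37% of its change in bond order. The two breaking bonds come next: O8-H8 has made 58% of its change in bond order, and C7-N5 has made 66% of its change in bond order. The blind forecast that N5-O8 would be further along than C7-H8 at the transition state does not hold: at the transition state, C7-H8 and N5-O8 are about equally far along. Within the ring, at the transition state, C7-N5 is further along than C7-H8, and at the transition state, C7-N5 is further along than N5-O8. Across all four, the four forming and breaking bonds have made 50% of their change in bond order on average at the transition state, and this is a central transition state.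

Only now the energies. The calculation finds a 50.7 kcal/mol barrier above the separate reactants. Against that number, the blind forecast of 60.0 kcal/mol for the barrier came out 9.3 kcal/mol too high. Setting the two sides against each other yields a reaction energy that comes to 3.6 kcal/mol. The way back has a 47.1 kcal/mol reverse barrier above the separate products. A second calculation, at the more reliable ωB97M-V/def2-TZVP//B3LYP-D3(BJ)/def2-SVP and with each molecule at its lowest located minimum, gives this step a forward barrier of 63.8 kcal/mol.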